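Which bonds have to be made and broken as you read across `C[S@:2](=O)[O:7][CH2:8][C:1](Br)=[CH2:6]>>C[S:2](=O)([CH2:6][C:1](Br)=[CH2:8])=[O:7]`? As drawn, from left to right, this step is a [2,3] rearrangement of an allyl sulfinate to an allyl sulfone. Your answer: C6-S2 is the new bond, and C8-O7 is lost. What is the molecule on the left? It is the allyl sulfinate: S2 carries a methyl group and a doubly bonded oxygen, and it is a stereocentre as drawn, while O7 links it by single bonds to the methylene carbon C8. C8 is attached to C1, which bears the bromine and a double bond to the terminal methylene carbon C6. And on the right? It is the allyl sulfone: S2 carries a methyl group and two doubly bonded oxygens, O7 among them. O7-S2 rises to a double bond. C6 is now a methylene carbon on sulfur. C6-C1 drops to a single bond, and C1-C8 rises to a double bond, with C8 as the terminal methylene carbon. The geometries come from B3LYP-D3(BJ)/def2-SVP and stay the same at both levels; by reaction energy is meant the difference between the reactant and the product, each at its lowest located minimum; the comparison is of electronic energies in the gas phase. At B3LYP-D3(BJ)/def2-SVP this step's reaction energy is 4.3 kcal/mol; at ωB97M-V/def2-TZVP it is -10.8 kcal/mol, a shift of -15.1 kcal/mol; the two levels give the reaction energy opposite signs. Among the 98 steps counted for this class, the shift has a median of -14.6 kcal/mol, eight of ten from -15.4 kcal/mol to -13.5 kcal/mol; this step, one of those counted, lies inside that span. For a further step of this class, take 14.6 kcal/mol off the value at B3LYP-D3(BJ)/def2-SVP, and the result estimates that step's reaction energy at ωB97M-V/def2-TZVP, usually to within 1.1 kcal/mol, as far as that span reaches from the median; the margin is on the shift between the two levels alone, not on how accurate either level is. Worked on this step, 4.3 kcal/mol less 14.6 kcal/mol makes -10.3 kcal/mol; the calculation at ωB97M-V/def2-TZVP has -10.8 kcal/mol; the difference, 0.5 kcal/mol, is inside the margin; if the 14.6 kcal/mol is left out, the gap comes to 15.1 kcal/mol.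

How often such an estimate holds was counted on some computed cases of the class; for further cases it may hold less often.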